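Let us name the bonds that have to be made and broken in this drawing: `c1c2c(ccc(-c3n(c4c(ccc[n:1]4)n3)C3CCCC3)c2)n(C)c1.C[CH2:2][Br:3]>>c1(-c2nc3ccc[n+:1]([CH2:2]C)c3n2C2CCCC2)cc2c(cc1)n(C)cc2.[Br-:3]`. N1-C2 forms and C2-Br3 breaks. The change drawn is a halide displacement at carbon by the ring nitrogen of a pyridine-type heteroarene. N1 sits in the six-membered ring of the fused heteroarene, and C2 is the methylene carbon of the bromoethane. On the left we have two neutral molecules; on the right N1 bears a positive formal charge and an ethyl group, and Br3 is a bromide anion.

Now, how high is the saddle point between these two sides? In which kind of energy do we quote it, and from which zero do we count? We need a convention on the board: barriers start from the isolated molecules, in gas-phase electronic energy, unless noted. Both geometries and energies were taken from OrbMol v2, which is a neural network potential. On that footing the computation returns a barrier of 30.4 kcal/mol in electronic energy above the separated molecules. A single starting conformer lies behind the barrier.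

Let us go on to the next kind of energy. The treatment of low modes after Grimme places the entropy of each vibration between that of a harmonic oscillator and that of a free rotor, the softer the vibration the closer to the rotor, while zero-point energy and enthalpy stay harmonic. On the scale of free energy (Grimme's treatment of low modes, at 298 K and 1 atm), the barrier from the isolated molecules is 14.2 kcal/mol above its value in electronic energy. The saddle point then carries a barrier of 44.6 kcal/mol in free energy above the separate molecules.

Now the zero. Where else can we count from? The two partners can also be taken as the bound pair they form on the reactant side. Our board now carries a barrier of 35.3 kcal/mol in electronic energy above the complex of the two partners. From the partners' complex the electronic barrier is 4.9 kcal/mol higher than from the separated molecules. In free energy, the same saddle point carries a barrier of 37.3 kcal/mol in free energy above the partners' complex. The potential was fitted to ωB97M-V in def2-TZVPD.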